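Student: How high is the barrier of this step in two kinds of calculation, where does it stand among steps of its kind, and what do I allow for on a next step of that kind?

Tutor: Start at the reacting atoms of `N[C:4](C1C[CH2:3][C:6](O)([OH:8])C1)=[O:2]>>N[C:4]1([OH:2])C(C[C:6](O)=[O:8])C[CH2:3]1`: C6 carries two hydroxyl groups, one of them O8-H8, and C4 is the carbonyl carbon of a primary amide, double-bonded to O2 and bearing an amino group. The steps classed with this one are steps that start from one molecule, taken from two public data sets and computed anew; they share one pattern of bonds with it: a carbon-carbon bond forms, a hydrogen-oxygen bond forms, a carbon-carbon bond breaks, a hydrogen-oxygen bond breaks, a carbon-oxygen single bond becomes a double bond and a carbon-oxygen double bond becomes a single bond. The sorting looks at the changing bonds and at which of them share an atom, at nothing beyond in the molecule; the members hold up to 10 non-hydrogen atoms.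

The reactant is a five-membered carbon ring. C6 is one ring atom, and its neighbours in the ring are the methylene carbon C3 and a second methylene. C3 is joined in turn to a third methylene, and the methine carbon lies between that one and the second; the amide group stands on this methine carbon. Between C3 and C4 lie two atoms, the third methylene and the methine carbon. In the step C6-C3 breaks and C3-C4 forms. O8-H8 breaks and O2-H8 forms. C6-O8 rises to a double bond, and C4-O2 drops to a single bond. At the saddle point the reacting atoms C3, C4, O2, H8, O8 and C6 form a ring of six atoms. The product has a new four-membered ring of C3, C4, the methine carbon and the third methylene. C4 in it bears the amino group and the hydroxyl group O2-H8, and C6 is now the carbon of a carboxylic acid group, tied by the second methylene to the methine carbon.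

Both barriers are electronic energies in the gas phase, counted from the minimum at the reactant end of the path, on geometries from B3LYP-D3(BJ)/def2-SVP. This step's barrier reads 67.5 kcal/mol at B3LYP/def2-SVP and 65.9 kcal/mol at B3LYP-D3(BJ)/def2-SVP, a move by -1.6 kcal/mol. The class's own record, 178 steps computed alike: a median move of -0.9 kcal/mol, eight of ten from -1.9 kcal/mol to 0.0 kcal/mol: this step lies inside that span. Here the allowance outweighs the class's median move, -0.9 kcal/mol; for a next step computed alike expect the barrier at B3LYP-D3(BJ)/def2-SVP within 1.0 kcal/mol of its barrier at B3LYP/def2-SVP plus the class's median: eight of ten or more of the counted steps lay inside. With nothing added this step's barriers at B3LYP/def2-SVP and at B3LYP-D3(BJ)/def2-SVP lie 1.6 kcal/mol apart; once the median is added the distance is 0.7 kcal/mol (the sum: 66.6 kcal/mol): within the allowance. The 178 steps counted include this step.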